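`Clc1ccccc1[C:1]#[N+:8][O-:9].COC(=O)[C:5]#[C:4]C(F)(F)F`

Question: how far along its path does the saddle point of this step lie, and where does that place stand among the steps of its class and beside other classes?

The ring of atoms in which the bonds change has five members at the saddle point, C1, N8, O9, C4 and C5, and these are the labelled atoms of the reaction as drawn: `Clc1ccccc1[C:1]#[N+:8][O-:9].COC(=O)[C:5]#[C:4]C(F)(F)F>>COC(=O)[c:5]1[c:1](-c2ccccc2Cl)[n:8][o:9][c:4]1C(F)(F)F`. As drawn, from left to right, this step is a 1,3-dipolar cycloaddition of a nitrile oxide to an alkyne.

The nitrile oxide `[O-:9][N+:8]#[C:1]c1ccccc1Cl` holds three of these atoms in a chain. C1 is joined to N8 by a triple bond, and N8 is joined to O9 by a single bond. N8 carries a formal positive charge and O9 a formal negative charge. C1 bears a phenyl ring, and that ring has its chlorine on the ring carbon next to the one bonded to C1.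

The alkyne `COC(=O)[C:5]#[C:4]C(F)(F)F` supplies the other two atoms, C5 and C4, joined by a triple bond. Neither of them bears a hydrogen. C5 bears a methyl ester group through the carbonyl carbon of that group, and C4 bears a trifluoromethyl group.

Two bonds form. C1-C5 joins the carbon end of the chain to the ester-bearing alkyne carbon. O9-C4 joins the oxygen end of the chain to the alkyne carbon with the trifluoromethyl group. No bond breaks, and N8 and O9 stay bonded on both sides of the arrow. C1-N8 and C5-C4, triple bonds as drawn in the reactants, are ring bonds in the product, and each of them loses bond order.

The product `COC(=O)[c:5]1[c:1](-c2ccccc2Cl)[n:8][o:9][c:4]1C(F)(F)F` is an isoxazole, and it carries no formal charges. Its ring runs from O9 to N8, on to C1, on to C5, on to C4 and back to O9. The three ring carbons keep the groups that they brought with them. The chlorophenyl ring stands on C1, next to N8. The ester group stands on C5, between the other two ring carbons. The trifluoromethyl group stands on C4, next to O9. N8 and O9 bear no group in the product.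

At B3LYP-D3(BJ)/def2-SVP in the gas phase: electronic energies, counted from the complex of the two partners; a bond's progress is the share made of its change in Wiberg bond order between the path's two ends. 13.2 kcal/mol up to the saddle point, -74.5 kcal/mol from end to end of the path. The saddle point has C1-C5 at 2.27 Å (bond order 0.23) and O9-C4 at 2.13 Å (bond order 0.26). 20%: so far, on the mean, the two forming bonds have come at the saddle point; over 118 steps of the class, computed alike, the median is 18%, and the middle eight tenths run from 16% to 20%: this step lies at the upper edge of that span. Up to a reaction energy of -76.2 kcal/mol, their median, these steps make up the more downhill half, with saddle points at a median of 17%; the other half at 19%: in this class the bonds have come less far at the saddle points of the more downhill steps; this step is of the less downhill half. Three classes, computed alike and ordered by their median reaction energies, each with that median and, behind it, the median of how far the bonds have come at its saddle points: this step's class, 118 steps: -76.2 kcal/mol, 18%; a rearrangement of an isocyanide to a nitrile, 195 steps: -19.3 kcal/mol, 61%; a cheletropic loss of sulfur dioxide from a 3-sulfolene to a diene, 408 steps: +1.1 kcal/mol, 54%. At the more reliable ωB97M-V/def2-TZVP the median reaction energy for the cheletropic loss of sulfur dioxide from a 3-sulfolene to a diene would be about +14 kcal/mol in place of +1.1 kcal/mol.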